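`C/[N+:9]([O-:7])=[CH:1]/C1CC1.CS[C:4]#[C:3]C`

The ring in which the bonds of this step change holds five atoms: C1, N9 and O7 from one partner, C3 and C4 from the other. As drawn, the step is `C/[N+:9]([O-:7])=[CH:1]/C1CC1.CS[C:4]#[C:3]C>>CS[C:4]1=[C:3](C)[O:7][N:9](C)[C@H:1]1C1CC1`. As drawn, from left to right, this step is a 1,3-dipolar cycloaddition of a nitrone to an alkyne.

In the nitrone `C/[N+:9]([O-:7])=[CH:1]/C1CC1`, C1 carries the cyclopropyl ring and one hydrogen and is joined by a double bond to N9. N9 also carries a methyl group and a formal positive charge, and O7 carries a formal negative charge. In the alkyne `CS[C:4]#[C:3]C`, C3 and C4 share the triple bond; C4 carries the methylthio group and C3 carries a methyl group. Reading across the arrow, two bonds form, C1-C4 and O7-C3. C1 thus ends up on the sulfur-bearing carbon, and O7 on the methyl-bearing carbon. C1-N9 drops to a single bond, C4-C3 is drawn as a double bond in `CS[C:4]1=[C:3](C)[O:7][N:9](C)[C@H:1]1C1CC1`, and the formal charges on N9 and O7 are gone. N9 and O7 stay bonded to each other on both sides of the arrow, and the cyclopropyl ring, the methylthio group and the two methyl groups appear unchanged. C1 is a stereocentre in the product, drawn with one fixed configuration.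

The drawing leaves two matters open: where on the path the transition state lies, and how high it stands. Here the level is B3LYP-D3(BJ)/def2-SVP in the gas phase, energies are told in electronic energy and a barrier is measured from the complex of the two partners, save where something else is named, and by bond order is meant the Wiberg bond order in the IAO basis.

The pairs of atoms to watch are C1 with C4 and O7 with C3. At 24% of the stretch of the path in which the bonds change, the electronic energy at B3LYP-D3(BJ)/def2-SVP in the gas phase is 14.0 kcal/mol above the complex of the two partners, with C1-C4 at 2.47 Å (bond order 0.14), O7-C3 at 2.25 Å (0.17).

Where does the transition state lie? The transition state comes at 40% of the stretch of the path in which the bonds change.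

How high does it stand? The calculation gives a barrier that comes to 16.4 kcal/mol above the complex of the two partners, in electronic energy at B3LYP-D3(BJ)/def2-SVP in the gas phase. Beside it stands a barrier that comes to 18.7 kcal/mol above the complex of the two partners, in electronic energy at ωB97M-V/def2-TZVP//B3LYP-D3(BJ)/def2-SVP in the gas phase.

Is the transition state early or late, judged by the two forming bonds? At the transition state the two forming bonds stand, on average, at 30% of their change in bond order; under 40% counts as early and over 60% as late, so it is early; the per cent of the stretch measures something else, the place on the way. The path has a single stage.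

C1 with C4 and O7 with C3 are again the pairs to read on the descent. At 75% of the stretch of the path in which the bonds change, the electronic energy at B3LYP-D3(BJ)/def2-SVP in the gas phase is 6.4 kcal/mol below the complex of the two partners, with C1-C4 at 1.80 Å (bond order 0.80), O7-C3 at 1.64 Å (0.80). From the point at 75% of that stretch the energy has 33.4 kcal/mol yet to fall to the minimum at the product end of the path. The step as a whole has a reaction energy that comes to -39.8 kcal/mol between the minima at the two ends of the path, in electronic energy at B3LYP-D3(BJ)/def2-SVP in the gas phase.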